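The question is how high the barrier of this step is, and what that number depends on. In `CS[C:3]([O:2][CH2:4][C:1](F)=[CH2:8])=[S:9]>>CS[C:3](=[O:2])[S:9][CH2:8][C:1](F)=[CH2:4]`, C3 carries the methylthio group, O2 and S9. O2 is joined to the methylene carbon C4, C4 is joined to C1, and C1 bears the fluorine and the methylene end C8. S9-C8 forms and O2-C4 breaks. C3-O2 rises to a double bond and S9-C3 drops to a single bond, while C4-C1 rises to a double bond and C1-C8 drops to a single bond. As drawn, from left to right, this step is a concerted [3,3] rearrangement of an O-allylic thiono compound to the S-allylic thiolo compound. At the saddle point the reacting atoms form a ring of six atoms, in the boat shape.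

The forecaster reasoned that a carbon-oxygen double bond would be far stronger than a carbon-sulfur double bond, and that the single-bond exchange would cost comparatively little. It expected the fluorine and the methylthio group to be spectators. It concluded that the step would run downhill. The forecaster reasoned that the soft sulfur terminus would keep a chair path easy. The forecaster expected the boat to lie above that chair because its terminal atom pairs would eclipse one another.

Barriers are counted from the reactant at its lowest located minimum; unless something else is named they are given in electronic energy, in the gas phase, at ωB97M-V/def2-TZVP//B3LYP-D3(BJ)/def2-SVP. The calculation arrives at a barrier in electronic energy above the reactant at its lowest located minimum at ωB97M-V/def2-TZVP//B3LYP-D3(BJ)/def2-SVP in the gas phase that comes to 34.4 kcal/mol. The blind forecast of 30.0 kcal/mol for the barrier in electronic energy above the reactant at its lowest located minimum at ωB97M-V/def2-TZVP//B3LYP-D3(BJ)/def2-SVP in the gas phase was 4.4 kcal/mol too low.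

A second starting point is open to the count, and for it the calculation has a barrier in electronic energy above the minimum at the reactant end of the path at ωB97M-V/def2-TZVP//B3LYP-D3(BJ)/def2-SVP in the gas phase that comes to 34.4 kcal/mol.

Next comes the method. With the saddle point and the minima on both sides kept as optimised at B3LYP-D3(BJ)/def2-SVP, the barrier in electronic energy above the reactant at its lowest located minimum in the gas phase comes to 28.8 kcal/mol at B3LYP-D3(BJ)/def2-SVP, 31.9 kcal/mol at PBE0-D3(BJ)/def2-SVP, 32.9 kcal/mol at ωB97X-D/6-311+G(d,p) and 34.4 kcal/mol at ωB97M-V/def2-TZVP. For the first comparison, in electronic energy in the gas phase, the change from B3LYP-D3(BJ)/def2-SVP to PBE0-D3(BJ)/def2-SVP//B3LYP-D3(BJ)/def2-SVP raises the barrier, counted from the reactant at its lowest located minimum, by 3.1 kcal/mol. For the second, in electronic energy in the gas phase, the change from B3LYP-D3(BJ)/def2-SVP to ωB97X-D/6-311+G(d,p)//B3LYP-D3(BJ)/def2-SVP raises the barrier, counted from the reactant at its lowest located minimum, by 4.1 kcal/mol.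

What remains is where the step leads. The step closes with a -11.9 kcal/mol reaction energy in electronic energy between the minima at the two ends of the path at B3LYP-D3(BJ)/def2-SVP in the gas phase. It also has a -13.4 kcal/mol reaction energy in electronic energy between the minima at the two ends of the path at ωB97M-V/def2-TZVP//B3LYP-D3(BJ)/def2-SVP in the gas phase. The calculation adds a -15.4 kcal/mol reaction energy in electronic energy between the separate, relaxed molecules of the two sides at ωB97M-V/def2-TZVP//B3LYP-D3(BJ)/def2-SVP in the gas phase. The blind forecast of -17.0 kcal/mol for the reaction energy in electronic energy between the separate, relaxed molecules of the two sides at ωB97M-V/def2-TZVP//B3LYP-D3(BJ)/def2-SVP in the gas phase was 1.6 kcal/mol too low, which counts as a hit.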